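`CCOC(=O)[C:2](=[CH2:6])[CH2:5][N+:8](C)(C)[O-:7]`

On C2 of the reactant sit an ester group and a methylene end, C6, joined to C2 by a double bond. C2 also bears C5, a methylene group that leads to N8. That nitrogen carries two methyl groups and an oxygen, O7, with a positive formal charge on N8 and a negative one on O7. The step as drawn is `CCOC(=O)[C:2](=[CH2:6])[CH2:5][N+:8](C)(C)[O-:7]>>CCOC(=O)[C:2]([CH2:6][O:7][N:8](C)C)=[CH2:5]`. The step drawn here, read from left to right, is a [2,3]-Meisenheimer rearrangement of an allylic amine oxide.

Which bonds change? C6-O7 forms and C5-N8 breaks, while C2-C5 rises to a double bond and C6-C2 drops to a single bond.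

What should this change cost? The forecaster reasoned that the ester on C2 would make C6 a willing acceptor for the incoming oxygen. It expected the dipolar nitrogen-oxygen unit to start out with a good deal of energy. The forecaster assumed that the forming bond and the breaking bond would develop at the same time.

And how should the two ends compare? The forecaster reasoned that the reactant would carry a weak, polarized nitrogen-oxygen bond. The product should have a new carbon-oxygen bond and no charge separation. The forecaster expected the product to lie below the reactant.

How high is the saddle point? Energies are given in electronic energy at ωB97M-V/def2-TZVP//B3LYP-D3(BJ)/def2-SVP in the gas phase, unless something else is named, and a barrier is counted from the reactant at its lowest located minimum. For this step the calculation gives a 16.8 kcal/mol barrier in electronic energy above the reactant at its lowest located minimum at ωB97M-V/def2-TZVP//B3LYP-D3(BJ)/def2-SVP in the gas phase. The blind forecast of 22.0 kcal/mol for the barrier in electronic energy above the reactant at its lowest located minimum at ωB97M-V/def2-TZVP//B3LYP-D3(BJ)/def2-SVP in the gas phase lies 5.2 kcal/mol over the calculated value.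

What becomes of that barrier as the kind of energy changes? The first correction brings a 15.4 kcal/mol barrier in electronic energy with zero-point energy above the reactant at its lowest located minimum at ωB97M-V/def2-TZVP//B3LYP-D3(BJ)/def2-SVP in the gas phase. The enthalpy of activation is the enthalpy difference between the saddle point and the reactant, with zero-point and thermal energy added to the electronic energy. Here the step has a 15.4 kcal/mol barrier in enthalpy above the reactant at its lowest located minimum at ωB97M-V/def2-TZVP//B3LYP-D3(BJ)/def2-SVP in the gas phase. The next entry is a 15.6 kcal/mol barrier in free energy (harmonic, 1 atm) above the reactant at its lowest located minimum at ωB97M-V/def2-TZVP//B3LYP-D3(BJ)/def2-SVP in the gas phase. Another treatment of the vibrations brings a 15.5 kcal/mol barrier in free energy (low modes after Grimme, 1 atm) above the reactant at its lowest located minimum at ωB97M-V/def2-TZVP//B3LYP-D3(BJ)/def2-SVP in the gas phase. The other standard state brings a 15.6 kcal/mol barrier in free energy (harmonic, 1 M) above the reactant at its lowest located minimum at ωB97M-V/def2-TZVP//B3LYP-D3(BJ)/def2-SVP in the gas phase and a 15.5 kcal/mol barrier in free energy (low modes after Grimme, 1 M) above the reactant at its lowest located minimum at ωB97M-V/def2-TZVP//B3LYP-D3(BJ)/def2-SVP in the gas phase.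

What if the structures stay and only the method for the energy changes? Keeping the structures of the saddle point and of the minima on both sides as B3LYP-D3(BJ)/def2-SVP gave them, the barrier in electronic energy above the reactant at its lowest located minimum in the gas phase is 9.7 kcal/mol at B3LYP-D3(BJ)/def2-SVP, 17.9 kcal/mol at M06-2X/6-311+G(d,p), 13.1 kcal/mol at ωB97X-D/def2-SVP and 16.8 kcal/mol at ωB97M-V/def2-TZVP. Two shifts stand beside these values. For the first of them, in electronic energy in the gas phase, the change from B3LYP-D3(BJ)/def2-SVP to M06-2X/6-311+G(d,p)//B3LYP-D3(BJ)/def2-SVP raises the barrier, counted from the reactant at its lowest located minimum, by 8.1 kcal/mol. For the second, in electronic energy in the gas phase, the change from B3LYP-D3(BJ)/def2-SVP to ωB97X-D/def2-SVP//B3LYP-D3(BJ)/def2-SVP raises the barrier, counted from the reactant at its lowest located minimum, by 3.4 kcal/mol.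

Where does the step lead? The path closes with a -10.7 kcal/mol reaction energy in electronic energy between the minima at the two ends of the path at ωB97M-V/def2-TZVP//B3LYP-D3(BJ)/def2-SVP in the gas phase. Beside it stands a -13.7 kcal/mol reaction energy in electronic energy between the minima at the two ends of the path at B3LYP-D3(BJ)/def2-SVP in the gas phase. A third value is a -10.7 kcal/mol reaction energy in electronic energy between the separate, relaxed molecules of the two sides at ωB97M-V/def2-TZVP//B3LYP-D3(BJ)/def2-SVP in the gas phase. On the overall balance of the step, the blind forecast of -27.0 kcal/mol for the reaction energy in electronic energy between the separate, relaxed molecules of the two sides at ωB97M-V/def2-TZVP//B3LYP-D3(BJ)/def2-SVP in the gas phase lies 16.3 kcal/mol under the calculated value.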